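`[Cl:1][C:8][Cl:3].CN(C)C(=O)[C:6]#[CH:4]`

Which bonds have to be made and which broken between C8, C4 and C6 in `[Cl:1][C:8][Cl:3].CN(C)C(=O)[C:6]#[CH:4]>>CN(C)C(=O)[C:6]1=[CH:4][C@:8]1([Cl:1])[Cl:3]`? The step drawn here, read from left to right, is an addition of a singlet carbene to an alkyne (a cyclopropene forms). Start with the left side, where you have two molecules. The first is dichlorocarbene: one carbon, C8, bonded to two chlorine atoms, Cl1 and Cl3, and to nothing else. The second is a terminal alkyne that carries a dimethylamide group: C4 and C6 are joined by a triple bond, C4 bears a hydrogen, and C6 bears the carbonyl carbon of the amide. What do you find on the right? One molecule, a cyclopropene, whose three-membered ring consists of C8, C4 and C6. Which bonds are new? C8-C4 forms and C8-C6 forms, and you see that both new bonds start from the carbene carbon. Which bonds are gone? None as drawn, and no atom leaves. C4-C6 is drawn as a double bond on this side. Where does the dimethylamide group stand now? On C6, at one end of that double bond, and C4 at the other end bears the hydrogen. Both chlorine atoms stand on C8, which now has four bonds to neighbouring atoms.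

Both levels are run on one set of geometries, from B3LYP-D3(BJ)/def2-SVP; the comparison is of electronic energies in the gas phase; reaction energies are differences between the separate, relaxed molecules of the two sides. For this step the calculation gives a reaction energy of -69.6 kcal/mol at M06-2X/def2-TZVP and of -66.7 kcal/mol at ωB97M-V/def2-TZVP; that is a shift of +2.9 kcal/mol. Over 239 counted steps of this class, the median shift is +2.7 kcal/mol and eight of ten fall between +1.9 kcal/mol and +3.4 kcal/mol; this step is among those counted and lies inside that span. As to a further step of the class, add 2.7 kcal/mol to the value at M06-2X/def2-TZVP, and the result estimates that step's reaction energy at ωB97M-V/def2-TZVP, give or take 0.8 kcal/mol, that span's farthest reach from its median; that margin is on the change of level alone. This step by the rule: -69.6 kcal/mol plus 2.7 kcal/mol comes to -66.9 kcal/mol, where ωB97M-V/def2-TZVP gives -66.7 kcal/mol, 0.2 kcal/mol away, inside the margin.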